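Question: in the step `C/[N:7]=[CH:3]/C[NH:8][C:5]#N>>C[N:7]([C:5]#N)[C@H:3]1C[NH:8]1`, which bonds between the labelled atoms change, and how large is the barrier of this step?

Answer: the reactant `C/[N:7]=[CH:3]/C[NH:8][C:5]#N` is an open chain, and the groups on its reacting atoms can be read off as drawn. N7 is the imine nitrogen; it carries a methyl group and is double-bonded to C3. C3 carries one hydrogen and a methylene group. That methylene group links C3 to N8, which carries one hydrogen and the cyano group. C5 is the carbon of that cyano group, and its triple bond to the terminal nitrogen is drawn in the reactant and in the product alike. Neither structure carries a formal charge as drawn.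

By its class are meant the steps of two public data sets, computed anew, that share its pattern of bonds formed, broken and changed in order between the same elements.

N8 and C3 are joined through the methylene carbon, so a bond between them closes a ring. Two bonds form in this step: N8-C3 and N7-C5. One bond breaks: N8-C5. C3-N7 drops to a single bond. The methylene carbon and the methyl group take part in no bond change, and each hydrogen stays on its atom. At the saddle point the reacting atoms form a ring of four atoms: N8, C3, N7 and C5.

The product `C[N:7]([C:5]#N)[C@H:3]1C[NH:8]1` holds a new three-membered ring made of C3, N8 and the methylene carbon. N8 now bears a hydrogen and two ring carbons. C3 bears N7 outside the ring and is a stereocentre, drawn with one configuration. N7 now bears three carbon neighbours: the methyl group, C3 and the cyano group.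

Geometries from B3LYP-D3(BJ)/def2-SVP; on them electronic energies in the gas phase, barriers from the minimum at the reactant end of the path. 74.7 kcal/mol at M06-2X/def2-TZVP, 74.0 kcal/mol at ωB97M-V/def2-TZVP: this step's barrier moves by -0.7 kcal/mol between the two. Its class, 101 steps computed alike, has a median of -0.8 kcal/mol for that change, with eight of ten from -1.9 kcal/mol to +0.4 kcal/mol: this step lies inside that span. The barrier at M06-2X/def2-TZVP with the class's median added came within 1.2 kcal/mol of the barrier at ωB97M-V/def2-TZVP in eight of ten or more of these steps: allow for as much on a next step of the class. On this step itself 74.7 kcal/mol with the median added gives 73.9 kcal/mol, 0.1 kcal/mol from the 74.0 kcal/mol at ωB97M-V/def2-TZVP: within that allowance; without the median added the miss is 0.7 kcal/mol; this step is one of the 101 steps counted.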